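Read the groups off the drawing: `Cc1cc(C(=O)Nc2cccc([C@H](C)Nc3cccc(Br)n3)c2)c[n:5]c1.C[CH2:9][Br:1]>>Cc1cc(C(=O)Nc2cccc([C@H](C)Nc3cccc(Br)n3)c2)c[n+:5]([CH2:9]C)c1.[Br-:1]`. N5 is a ring nitrogen with a ring carbon on each side, and each of those two carbons bears a hydrogen. The ring also carries a methyl group and a carboxamide group, and that carboxamide links to the rest of the substrate. C9 is the methylene carbon of the bromoethane, with a methyl group and Br1 on it. Two bonds change: N5-C9 forms and C9-Br1 breaks. In kind, the step is a substitution of halide by the ring nitrogen of a pyridine-type heteroarene.

The forecaster reasoned that two neutral molecules would give an ion pair. It argued that the charge separation at the transition state would be paid for only by attraction inside that pair. The forecaster reasoned that the methyl and carboxamide groups on the ring would roughly cancel. The forecaster expected the methyl group on C9 to add to the barrier. The forecaster expected the entropy loss of bringing the two molecules together to add a further cost to the electronic barrier. Bromide should leave with nearly full charge, so the forecaster expected C9-Br1 to be strongly stretched. The forecaster expected N5-C9 to be well formed and clearly longer than the final bond at the transition state.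

Now the transition state. In the reactant the calculation has C9-Br1 at 1.96 Å at the reactant end of the path. The saddle point shows 1.96 Å for N5-C9 and 2.58 Å for C9-Br1 at the transition state, with an angle N5-C9-Br1 of 159° at the transition state. For the forming bond, the blind forecast of 2.05 Å for N5-C9 at the transition state proved 0.09 Å too long. The forecast of 2.60 Å for C9-Br1 proved 0.02 Å too long. In the product the optimised structure has N5-C9 at 1.48 Å at the product end of the path.

Wiberg bond orders and charges come from GFN2-xTB. How far have the two bonds changed at the saddle point? That structure carries an N5-C9 bond order of 0.37 at the transition state and a C9-Br1 bond order of 0.49. Which partner gives electrons? The substrate has given up charge at the transition state, and the bromoethane has taken up charge at the transition state.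

Now the height of the step. A neural network potential, OrbMol v2, supplied both geometries and energies. Barriers are measured from the separated molecules and given as gas-phase free energy (298 K, 1 atm, low modes after Grimme), unless said otherwise. The step has a barrier that comes to 42.0 kcal/mol. The blind forecast of 34.0 kcal/mol for the barrier proved 8.0 kcal/mol too low. Only one starting conformer was followed. The potential learned to reproduce ωB97M-V/def2-TZVPD energies and forces.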